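What does it cost to join these two molecules into one ring? The step as drawn is `CS(=O)(=O)[N:5]=[N+:2]=[N-:4].O=C(C(F)(F)F)[CH:1]=[CH2:3]>>CS(=O)(=O)[N:5]1[N:2]=[N:4][C@@H:1](C(=O)C(F)(F)F)[CH2:3]1`. The step drawn here, read from left to right, is a 1,3-dipolar cycloaddition of an azide to an alkene. Partner A is `CS(=O)(=O)[N:5]=[N+:2]=[N-:4]`, which bears N2, N4 and N5, and partner B is `[CH2:3]=[CH:1]C(=O)C(F)(F)F`, which bears C1 and C3.

The product is a ring of five atoms. N5 carries the methanesulfonyl group, and C1 carries the carbonyl group with its trifluoromethyl group; C3 is the methylene end of the double bond. N5-C3 and N4-C1 are new bonds, so two bonds form. N5-N2 drops to a single bond, and C3-C1 drops to a single bond. What has to be known is how the transition state stands between those drawings: how long are the new bonds there, how much bond exists, and which partner gives electrons?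

The optimised structure has N5-C3 at 1.97 Å and N4-C1 at 2.32 Å at the transition state. The finished ring has N5-C3 at 1.48 Å at the product end of the path and N4-C1 at 1.51 Å. Lengths alone leave the amount of bonding open. Bond orders are Wiberg bond orders in the IAO basis and charges are IAO charges, at B3LYP-D3(BJ)/def2-SVP. How far has each new bond come? The bond order of N4-C1 at the transition state, 0.28, is smaller than that of N5-C3, 0.44. N5-C3 has made 46% of its change in bond order at the transition state, and N4-C1 has made 29% of its change in bond order. What remains of the multiple bonds at that point? The computed structure has a bond order of 1.37 for N5-N2, a bond order of 2.18 for N2-N4 and a bond order of 1.44 for C3-C1. Where does that place the saddle point between reactant and product? The transition state is early. Does the path pause anywhere? The path has a single stage.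

Which partner gives electrons? Partner A has given up 0.05 e of charge at the transition state, and partner B has taken up 0.05 e of charge at the transition state. Where in partner A can that be followed? The calculation places -0.54 e on N5 at the reactant end of the path and -0.40 e on N5 at the transition state.

Now the cost from the opening question. The level is ωB97M-V/def2-TZVP//B3LYP-D3(BJ)/def2-SVP in the gas phase, the energies are given in electronic energy and a barrier is counted from the separated molecules, unless something else is named. The climb comes out as a 14.9 kcal/mol barrier at ωB97M-V/def2-TZVP//B3LYP-D3(BJ)/def2-SVP in the gas phase, in electronic energy, above the separated molecules. And where does the step end? It ends with a -24.3 kcal/mol reaction energy at ωB97M-V/def2-TZVP//B3LYP-D3(BJ)/def2-SVP in the gas phase, in electronic energy, between the separate, relaxed molecules of the two sides.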